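In `n1c(C)cn(c1)-c1c(F)cc(-c2csc(n2)N(c2n(C(C)C)nc(C(C)(C)C)c2)[C:1]([O:7][C:8](C)([CH3:4])C)=[O:5])cc1>>C(C)(C)n1nc(cc1N(c1nc(-c2ccc(c(c2)F)-n2cnc(c2)C)cs1)[C:1]([OH:5])=[O:7])C(C)(C)C.C[C:8](=[CH2:4])C`, O5-H4 has to form, while O7-C8 and C4-H4 have to break.

The drawing shows a loss of isobutene from a tert-butyl carbamate.

O7 joins C1 to C8, and C8 carries C4 and two methyl groups. C1 also holds O5 and a nitrogen. That nitrogen bears two five-membered rings. H4 sits on C4, and O5 is the oxygen that receives it in the product. Drawn on the product side, C1-O5 turns into a single bond, C1-O7 turns into a double bond and C8-C4 becomes a double bond.

How far apart do the atoms of the three reacting pairs stand at the saddle point? The two bonds that break show O7-C8 at 1.48 Å in the path's first minimum and a C4-H4 distance of 1.09 Å in the path's first minimum. Beside them come 1.46 Å for O5-H4 and 2.26 Å for O7-C8 and 1.23 Å for C4-H4 in the transition state. For the new bond, the computation yields O5-H4 of length 0.98 Å at the product end of the path.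

How much bonding do those saddle-point distances carry? Here, GFN2-xTB yielded the Wiberg bond orders. For the two bonds that break, the computation returns a bond order of 0.15 for O7-C8 at the transition state and a bond order of 0.57 for C4-H4. The bond that forms shows a bond order of 0.24 for O5-H4.

What of the two carbon-oxygen bonds on C1, and of the carbons that end up doubly bonded? The pair on C1 shows a bond order of 1.39 for C1-O5 and a bond order of 1.45 for C1-O7. The two carbons of the new double bond show a bond order of 1.35 for C8-C4.

How high does the barrier lie? Barriers start from the starting minimum, in gas-phase electronic energy. Structures and energies were computed with the neural network potential OrbMol v2. The potential imitates ωB97M-V in def2-TZVPD. A small network taught on like steps at the potential's target DFT level adjusted the electronic energies and left the geometries unchanged. This step has a 38.0 kcal/mol barrier. The barrier belongs to one initial conformer.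

How do the products compare with the reactant? The calculation shows a 9.4 kcal/mol reaction energy between the minima at either end, with the products together as one complex. Zero-point energy is left out of the electronic energies, and a hydrogen moves in this step.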